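The structure under discussion is this one: `O=c1sc2cc(C(F)(F)F)[cH:1][c:8]([NH:6][C:5](=[O:2])[C:3](F)(F)[F:4])c2s1`. At its far end a carbonyl carbon sits between a pair of sulfur atoms, in a ring fused to a benzene ring. The benzene ring carries a trifluoromethyl group, and the walk along its edge passes through C1 to C8. From C8 the path leaves the ring for N6, which bears H6 and is bonded to C5. That carbon holds O2 and C3, the carbon of a second trifluoromethyl group, to which F4 belongs. The moving part is C5-N6. What happens here is a rotation about the carbon-nitrogen bond of an N-aryl amide. The side of O2 is held by H6 in the starting form and by C8 in the final form. The neural network potential OrbMol v2 gave energies and geometries alike.

Working from the drawing and the motion alone, the forecaster took the amide link C5-N6 to have partial double-bond character, with the nitrogen lone pair feeding into the carbonyl. In the starting arrangement, the forecaster reasoned, H6 beside O2 placed the aryl ring on the same side as the trifluoromethyl group, an unusual arrangement for a secondary amide in which the ring had to clash with that group, twist and lose conjugation, while the dipoles lined up poorly. The end state, with C8 beside O2 and H6 opposite, looked normal to the forecaster: the ring could lie almost flat, a ring hydrogen could touch O2 weakly, H6 could sit near a ring sulfur, the dipoles opposed each other, and the end was judged clearly lower. The forecaster then weighed the withdrawing trifluoromethyl group, which made the carbonyl carbon hungrier for the lone pair and raised the cost of rotation, against the electron-poor aryl ring, which competed for that pair and lowered it. A sizeable barrier from the stable form seemed likely, and the strained start was thought to enjoy a head start from its own destabilisation. At the saddle the forecaster pictured the lone pair perpendicular to the carbonyl system and the nitrogen pyramidalising, with C5-N6 stretched toward a single bond.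

The energies of the calculation come first. Read electronic energy, gas phase, counted from the starting minimum, where nothing else is named. The path from the start crosses a saddle point 14.0 kcal/mol above the start in electronic energy. Only one starting conformer was followed. The same saddle point carries a barrier of 13.0 kcal/mol in free energy at 298 K, low modes after Grimme and a return barrier of 15.9 kcal/mol in electronic energy. Counted from the start, the final form is 1.9 kcal/mol lower in electronic energy. The free energy of the step at 298 K comes to -2.7 kcal/mol.

The reading now moves to the amide link itself. In the starting form C5-N6 is 1.36 Å, at the top of the barrier 1.43 Å, in the final form 1.36 Å. The forecast of 1.43 Å for the axis at the saddle point met the computed value. At the top of the barrier the angle sum at N6 comes to about 345°; it is 360° in the starting form and 360° in the final form. At the top of the barrier C5-O2 comes to 1.19 Å; it is 1.20 Å in the starting form and 1.20 Å in the final form. The torsion angle O2-C5-N6-H6 reads 71° at the top of the barrier, against about 0° in the starting form and about -175° in the final form. The dihedral angle O2-C5-N6-C8 is about 180° in the starting form, -66° at the top of the barrier and about 0° in the final form. At the top of the barrier H6 and C8 straddle the carbonyl plane and lean toward O2.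

The neighbouring bonds come next. A turn about N6-C8 comes with the motion. The tilt about N6-C8, counted from flat, reads about 15° at the top of the barrier, against about 80° in the starting form and about 80° in the final form. The forecaster's guess that the ring could lie almost flat did not hold for the final form reached here. A turn about C5-C3 comes with the motion. The torsion angle O2-C5-C3-F4 is about -10° in the starting form, -120° at the top of the barrier and about -70° in the final form. A second saddle point, with the pyramid at nitrogen inverted, was not sought.

The forecast energies can now be set beside these figures. The potential was trained to reproduce ωB97M-V/def2-TZVPD. The guess for the barrier in electronic energy, 13.5 kcal/mol, lay 0.5 kcal/mol too low. The guess for end minus start in electronic energy, -5.5 kcal/mol, lay 3.6 kcal/mol too low.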